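`C[N:6](C)[N:7](C)[CH2:3][O:1]N`

Note to self: ring of four atoms, C3, O1, N7, N6, and the four bonds that change are its four sides. The reaction as drawn: `C[N:6](C)[N:7](C)[CH2:3][O:1]N>>C[N:6](C)[CH2:3][N:7](C)[O:1]N`. Read the left side slowly. N6 carries two methyl groups and is bonded to N7. N7 carries one methyl group and is bonded to the methylene carbon C3. C3 is bonded to O1, and O1 to a terminal amino nitrogen. So the chain runs N6, N7, C3, O1 on the left. On the right it runs N6, C3, N7, O1: C3 stands between the two labelled nitrogens, and O1 sits on N7, still with its amino nitrogen. Left and right hold the same atoms, so the step is a rearrangement of one molecule. Neither side carries a formal charge.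

Four changes, then: C3-O1 breaks, N7-N6 breaks, C3-N6 forms, N7-O1 forms. It is a swap: O1 moves from C3 to N7, and N6 moves from N7 to C3. The three methyl groups, the two hydrogens on C3 and the amino nitrogen on O1 stay as drawn. The two atoms to watch are C3 and N7.

Conventions for these notes: barriers are counted from the minimum at the reactant end of the path; unless something else is named they are given in electronic energy, in the gas phase, at B3LYP-D3(BJ)/def2-SVP; by bond order is meant the Wiberg bond order in the IAO basis, by charge the IAO charge. Around C3 and N7, at 4% of the stretch of the path in which the bonds change the electronic energy at B3LYP-D3(BJ)/def2-SVP in the gas phase is 33.4 kcal/mol above the minimum at the reactant end of the path, with C3-N6 at 2.08 Å (bond order 0.08), N7-O1 at 2.35 Å (0.03), C3-O1 at 1.56 Å (0.85), N7-N6 at 1.61 Å (0.89).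

Where does the transition state lie? The transition state lies at 41% of the stretch of the path in which the bonds change. That saddle point carries a barrier of 85.4 kcal/mol in electronic energy above the minimum at the reactant end of the path at B3LYP-D3(BJ)/def2-SVP in the gas phase. Beside it stands a barrier of 92.2 kcal/mol in electronic energy above the minimum at the reactant end of the path at ωB97M-V/def2-TZVP//B3LYP-D3(BJ)/def2-SVP in the gas phase. How far have the four bonds come there, taken as a group? The four forming and breaking bonds have made 47% of their change in bond order at the transition state, on average: by that measure (under 40% early, over 60% late) it is central; where it lies on the way, in per cent of the stretch, is another measure.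

Do the bonds change together or one after the other? Along the path C3-O1 changes before N7-O1, and along the path N7-O1 lags behind N7-N6. Along the path the bonds change in one stage. Around O1, C3-O1 is half changed at 31% of the stretch of the path in which the bonds change, and N7-O1 is half changed at 64% of that stretch. Around N6, C3-N6 is half changed at 40% of that stretch, and N7-N6 is half changed at 41% of that stretch.

Next stop, the bonds at O1 and N6: at 73% of the stretch of the path in which the bonds change the electronic energy at B3LYP-D3(BJ)/def2-SVP in the gas phase is 50.8 kcal/mol above the minimum at the reactant end of the path, with C3-N6 at 1.46 Å (bond order 0.94), N7-O1 at 2.02 Å (0.57), C3-O1 at 2.30 Å (0.02), N7-N6 at 2.11 Å (0.14). The point at 73% of that stretch is not the path's end: its energy stands 42.2 kcal/mol above the minimum at the product end of the path. The step has a reaction energy in electronic energy between the minima at the two ends of the path at B3LYP-D3(BJ)/def2-SVP in the gas phase that comes to 8.6 kcal/mol.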